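Where between its two ends does the transition state lie in `C[C:4](/[CH:9]=[CH:1]\[CH:7]=[C:10](\c1ccccn1)[CH:6]=[CH2:3])=[CH2:5]>>C/[C:4]1=[CH:9]/[CH:1]=[CH:7]\[C:10](c2ccccn2)=[CH:6]/[CH2:3][CH2:5]1`? Start with the drawing. C3 and C5 are the two methylene ends of an open carbon chain. C3 is bonded to C6, and C5 is bonded to C4. One bond forms, C3-C5, and no bond breaks. The product is drawn with an eight-membered carbon ring. Along the chain the drawn bonds trade places: C3-C6, C10-C7, C1-C9 and C4-C5 each drop to a single bond, while C6-C10, C7-C1 and C9-C4 each rise to a double bond. Two groups stand on the chain. C4 carries a methyl group, and C10 carries a pyridine ring, attached through the carbon next to its nitrogen. As drawn, from left to right, this step is an 8 pi electrocyclic ring closure of an octatetraene. The overall barrier would be counted from the lowest conformer of the tetraene; the reactant end of the computed path is a coiled form of the chain that lies above that conformer, so the barrier given below, counted from that end, is smaller and is not the overall barrier of the reaction.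

What has to be known about the saddle point? Its distance between the two ends comes next: the optimised structure has C3-C5 measuring 2.33 Å at the transition state, against C3-C5 measuring 1.53 Å at the product end of the path. A distance alone leaves open how much of the bond exists there. For that question, by bond order is meant the Wiberg bond order in the IAO basis, by charge the IAO charge, at B3LYP-D3(BJ)/def2-SVP. The new bond shows a C3-C5 bond order of 0.29 at the transition state, and C3-C5 stands at 26% of its change in bond order.

What of the chain itself? The three bonds drawn single in the reactant show a C6-C10 bond order of 1.28, a C7-C1 bond order of 1.35 and a C9-C4 bond order of 1.29. The outer pair of bonds drawn double in the reactant shows a C3-C6 bond order of 1.58 and a C4-C5 bond order of 1.53. The inner pair shows a C10-C7 bond order of 1.44 and a C1-C9 bond order of 1.51.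

Does either methylene end give up electrons to the other? The calculation places a charge of -0.25 e on C3 at the reactant end of the path and a charge of -0.27 e on C5. Beside these stand a charge of -0.24 e on C3 at the transition state and a charge of -0.25 e on C5.

That leaves the opening question, and the answer is plain: this is an early transition state.

How high is the climb to this point? An energy needs its terms stated. Unless something else is named, an energy here is an electronic energy at ωB97M-V/def2-TZVP on geometries from B3LYP-D3(BJ)/def2-SVP in the gas phase and a barrier is counted from the minimum at the reactant end of the path. The calculation gives a barrier of 5.6 kcal/mol at ωB97M-V/def2-TZVP//B3LYP-D3(BJ)/def2-SVP in the gas phase, in electronic energy, above the minimum at the reactant end of the path. And where does the step end? The ring closes with a reaction energy of -26.3 kcal/mol at ωB97M-V/def2-TZVP//B3LYP-D3(BJ)/def2-SVP in the gas phase, in electronic energy, between the minima at the two ends of the path.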